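The aldehyde `CN(C)C(=O)C[CH:5]=[O:4]` carries a dimethylamide group one methylene away from its carbonyl carbon C5, and the diene `[CH2:7]=[CH:1][CH:6]=[CH2:3]` bears only hydrogens on its terminal carbons C7 and C3. In the chloro member the diene is `[CH2:7]=[CH:1]/[CH:6]=[CH:3]/Cl`, with a chlorine in place of one hydrogen on C3; the aldehyde stays the same. The two reactions are drawn as `[CH2:7]=[CH:1][CH:6]=[CH2:3].CN(C)C(=O)C[CH:5]=[O:4]>>CN(C)C(=O)C[C@@H:5]1[CH2:7][CH:1]=[CH:6][CH2:3][O:4]1` and `Cl/[CH:3]=[CH:6]/[CH:1]=[CH2:7].CN(C)C(=O)C[CH:5]=[O:4]>>CN(C)C(=O)C[C@H:5]1[CH2:7][CH:1]=[CH:6][C@@H:3](Cl)[O:4]1`. Two bonds form, C7-C5 and C3-O4, and the product holds a six-membered ring with one oxygen in it. C7-C1, C6-C3 and C5-O4 each drop to a single bond, and C1-C6 rises to a double bond. The group that varies sits on an atom that gains a bond: C3 takes up O4.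

The forecaster reasoned that electrons would flow from the diene to the carbonyl group. It reasoned that C7-C5 would form ahead of C3-O4, and that C3 would carry positive charge at the transition state. A chlorine on that carbon should stabilise this charge by donating lone-pair density. Its inductive withdrawal should work the other way by weakening the diene as a donor. The forecaster judged that the donor effect would dominate on this cationic end. The forecaster concluded that the chloro member would have the lower barrier, and that a gap of definite size would separate the two.

The level is ωB97M-V/def2-TZVP//B3LYP-D3(BJ)/def2-SVP in the gas phase, the energies are given in electronic energy and a barrier is counted from the separated molecules, unless something else is named. On the direction of the effect, the blind forecast that the chloro member would have the lower barrier holds: the barrier in electronic energy above the separated molecules at ωB97M-V/def2-TZVP//B3LYP-D3(BJ)/def2-SVP in the gas phase for the chloro member, 23.5 kcal/mol, is lower than that for the hydrogen member, 25.0 kcal/mol. The blind forecast of 2.0 kcal/mol for the gap by which the chloro member would lie below the other, both barriers taken in electronic energy above the separated molecules at ωB97M-V/def2-TZVP//B3LYP-D3(BJ)/def2-SVP in the gas phase, came out 0.5 kcal/mol too large, which counts as a hit. In the calculation, the barrier in electronic energy above the separated molecules at ωB97M-V/def2-TZVP//B3LYP-D3(BJ)/def2-SVP in the gas phase of the chloro member lies 1.5 kcal/mol below that of the hydrogen member.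

The transition state found for each member is endo, with its reacting atoms in a ring of six atoms. The chlorine stands on C3. The bond to look at next is C3-O4. In the optimised structures, C3-O4 at the transition state of the hydrogen member, 2.05 Å, is shorter than that bond at the transition state of the chloro member, 2.10 Å. At the other end of the forming ring, C7-C5 at the transition state of the chloro member, 1.97 Å, is shorter than that bond at the transition state of the hydrogen member, 2.02 Å. Bond orders come next, and the bond orders are of Wiberg's kind, in the IAO basis, at B3LYP-D3(BJ)/def2-SVP. The mean share of their change in bond order that the two forming bonds have made at the transition state of the hydrogen member, 42%, and that at the transition state of the chloro member, 39%, are about the same. How evenly the two bonds change is a further question. The synchronicity at the transition state of the hydrogen member, 0.84, is larger than that at the transition state of the chloro member, 0.70. C7-C5 is further along than C3-O4 at the transition state of the chloro member. Along the path, the transition state of the hydrogen member is central, and the transition state of the chloro member is early. The step ends at the two ring products: the reaction energy in electronic energy between the separate, relaxed molecules of the two sides at ωB97M-V/def2-TZVP//B3LYP-D3(BJ)/def2-SVP in the gas phase for the hydrogen member, -28.2 kcal/mol, is higher than that for the chloro member, -32.8 kcal/mol. One further pair of barriers remains: the barrier in electronic energy above the separated molecules at B3LYP-D3(BJ)/def2-SVP in the gas phase for the hydrogen member, 19.7 kcal/mol, is higher than that for the chloro member, 18.1 kcal/mol.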